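`FC(F)[C:8]#[N+:3][S-:5].CCO[CH:2]=[C:6](C)C`

What does replacing the hydrogen on C8 of the dipole by a difluoromethyl group do to the barrier of its cycloaddition with an ethoxy-substituted alkene, and what differs at the transition state?

Read the structures first. The difluoromethyl member runs as `FC(F)[C:8]#[N+:3][S-:5].CCO[CH:2]=[C:6](C)C>>CCO[C@@H:2]1[S:5][N:3]=[C:8](C(F)F)[C:6]1(C)C`. In the dipole `FC(F)[C:8]#[N+:3][S-:5]`, C8 is bound to N3 and N3 to S5, and the difluoromethyl group sits on C8 itself. The hydrogen member has `[CH:8]#[N+:3][S-:5]` as its dipole, with a hydrogen on that atom and the same chain of three atoms. In the alkene `CCO[CH:2]=[C:6](C)C`, C2 carries the ethoxy group and C6 carries two methyl groups. Two bonds form: C8-C6 and S5-C2. C6-C2 drops to a single bond, and C8-N3 drops to a double bond. The product `CCO[C@@H:2]1[S:5][N:3]=[C:8](C(F)F)[C:6]1(C)C` holds a five-membered ring. The varied group stands on an atom that gains a bond, at the end of the dipole that meets C6.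

From the structures one would expect the difluoromethyl group to act as an inductive acceptor on the dipole carbon. The forecaster reasoned that the alkene would react through its filled orbital and the dipole through its empty orbital. It reasoned that the group should lower that empty orbital and make C8 more electrophilic. That should strengthen the main orbital interaction and lower the barrier. The forecaster expected some cost from contact between the group and the two methyl groups on C6. It judged that the electronic effect should outweigh this cost. It concluded that the difluoromethyl member should have the lower barrier, by a gap held in check by that contact and by the purely inductive nature of the group.

The level is ωB97M-V/def2-TZVP//B3LYP-D3(BJ)/def2-SVP in the gas phase and the energies are given in electronic energy, unless something else is named; a barrier is counted from the separated molecules. On the direction of the effect, the blind forecast that the difluoromethyl member would have the lower barrier holds: the barrier in electronic energy above the separated molecules at ωB97M-V/def2-TZVP//B3LYP-D3(BJ)/def2-SVP in the gas phase for the difluoromethyl member, 5.3 kcal/mol, is lower than that for the hydrogen member, 8.0 kcal/mol. Its size comes next: the blind forecast of 1.5 kcal/mol for the gap by which the difluoromethyl member would lie below the other, both barriers taken in electronic energy above the separated molecules at ωB97M-V/def2-TZVP//B3LYP-D3(BJ)/def2-SVP in the gas phase, came out 1.2 kcal/mol too small, which counts as a hit.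

From the hydrogen member to the difluoromethyl member, the barrier in electronic energy above the separated molecules at ωB97M-V/def2-TZVP//B3LYP-D3(BJ)/def2-SVP in the gas phase of the difluoromethyl member lies 2.7 kcal/mol below that of the hydrogen member. The barriers also appear in a second setting, where the barrier in electronic energy above the separated molecules at B3LYP-D3(BJ)/def2-SVP in the gas phase for the difluoromethyl member, -2.2 kcal/mol, is lower than that for the hydrogen member, 2.2 kcal/mol. The hydrogen member ends in `CCO[C@@H]1SN=CC1(C)C`, and for the two products the reaction energy in electronic energy between the separate, relaxed molecules of the two sides at ωB97M-V/def2-TZVP//B3LYP-D3(BJ)/def2-SVP in the gas phase for the difluoromethyl member, -59.6 kcal/mol, is lower than that for the hydrogen member, -52.9 kcal/mol.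

What happens at the transition state? By bond order is meant the Wiberg bond order in the IAO basis, by charge the IAO charge, at B3LYP-D3(BJ)/def2-SVP. The transition state is early in both members. The varied group stands on C8, and the charge on this atom is the place to begin: the charge on C8 at the transition state of the difluoromethyl member, 0.04 e, is more positive than that at the transition state of the hydrogen member, -0.04 e. Turning to the two new bonds and the alkene carbons, the two members are about the same in the share of its change in bond order that C8-C6 has made, the share of its change in bond order that S5-C2 has made, the charge on C6 and the charge on C2, all at the transition state. The sulfur end of the dipole comes next: the charge on S5 at the transition state of the hydrogen member, -0.12 e, is more negative than that at the transition state of the difluoromethyl member, -0.07 e.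

Does the charge on S5 go along with the barrier in this pair?

In this pair the lower barrier in electronic energy above the separated molecules at ωB97M-V/def2-TZVP//B3LYP-D3(BJ)/def2-SVP in the gas phase goes with the less negative charge on S5 at the transition state.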